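Bonds to sort out in `C[Si](C)(C)C[CH2:9][CH2:3][O:4][CH:7]=[O:5]>>C[Si](C)(C)C[CH:9]=[CH2:3].[O:4]=[CH:7][OH:5]`: H9-O5 has to form, H9-C9 and C3-O4 have to break. The step drawn here, read from left to right, is an ester pyrolysis (syn elimination of an acid from a carboxylic or carbonic ester).

Start with the reactant, `C[Si](C)(C)C[CH2:9][CH2:3][O:4][CH:7]=[O:5]`, which is a formate ester on a three-carbon chain. Walking out from the ester oxygen: O4 is bonded to C3, C3 to C9, and C9 to an unlabelled methylene carbon that carries the trimethylsilyl group. Silicon stands two bonds from C9 and three from C3, and all of its bonds are the same on both sides of the arrow. C3 bears two hydrogens and O4. C9 bears two hydrogens, and H9 is one of them. The acid end is as plain as it gets: C7 bears one hydrogen, a single bond to O4 and a double bond to O5.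

Now the moves. H9 leaves C9 and lands on O5, the carbonyl oxygen of the ester. C3-O4 breaks, which cuts the molecule in two. At the saddle point the reacting atoms form a ring of six atoms: C9, H9, O5, C7, O4 and C3. C9-C3 rises to a double bond, O4-C7 rises to a double bond, and C7-O5 drops to a single bond. One fragment is allyltrimethylsilane, `[CH2:3]=[CH:9]C[Si](C)(C)C`, with a new terminal alkene in which C3 is the methylene end and C9 keeps one hydrogen. The other is formic acid, `[O:4]=[CH:7][OH:5]`, with O4 as its carbonyl oxygen and the former H9 on O5.

Both barriers are electronic energies in the gas phase, counted from the reactant at its lowest located minimum, on geometries from B3LYP-D3(BJ)/def2-SVP. This step's barrier reads 49.0 kcal/mol at B3LYP/def2-SVP and 49.3 kcal/mol at B3LYP-D3(BJ)/def2-SVP, a move by +0.3 kcal/mol. Of its class 95 steps are computed alike: for them that move has a median of -0.2 kcal/mol, and eight of ten lie between -1.1 kcal/mol and +0.7 kcal/mol: this step lies inside that span. A small median move, -0.2 kcal/mol: what counts on a next step of this class computed alike is the allowance, 0.9 kcal/mol around the barrier at B3LYP/def2-SVP with the median added: it held in eight of ten or more of these steps. For this step the sum is 48.8 kcal/mol and the barrier at B3LYP-D3(BJ)/def2-SVP 49.3 kcal/mol: 0.5 kcal/mol apart, within the allowance; with nothing added the two barriers lie 0.3 kcal/mol apart; this step is itself among the 95 steps counted.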